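Question: in this step between a substituted furan and a thiocarbonyl compound, what stands on each side, and which bonds are new and which are gone?

The furan `N#C[c:2]1[cH:9][cH:8]o[cH:7]1` carries a cyano group on C2, and C2 is bonded to C7, a ring carbon with one hydrogen that also bears the ring oxygen. The other carbon on that oxygen, C8, also carries one hydrogen and is bonded to C9, which carries one hydrogen as well. In the thiocarbonyl compound `CC1(C)CC(C)(C)[C:6]1=[S:4]`, C6 is double-bonded to S4 and stands between two ring carbons, each bearing two methyl groups. On the product side stands `CC1(C)CC(C)(C)[C:6]12[C@H:8]1O[C@H:7]([C:2](C#N)=[CH:9]1)[S:4]2`. As drawn, from left to right, this step is a hetero-Diels-Alder reaction of a diene with a thiocarbonyl compound.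

The furan is a five-membered ring, and the carbon ring of its partner is four-membered. In the drawn furan, the diene runs from C7 through C2 and C9 to C8, with double bonds between C7 and C2 and between C9 and C8. Two bonds form: C8-C6 joins a furan carbon to the thiocarbonyl carbon, and C7-S4 joins the other furan carbon to sulfur. C6-S4 drops to a single bond. C2-C7 and C8-C9 each drop to a single bond, and C9-C2 rises to a double bond. No link between two atoms is gone on the product side. C6 is now a spiro centre, shared by the carbon ring and the new ring of C6, S4, C7, C2, C9 and C8. That new ring is six-membered, and the oxygen bridges it as a single atom. C7 now bears hydrogen, oxygen, C2 and S4, and C8 bears hydrogen, oxygen, C9 and C6. The cyano group stands on C2, at one end of the new double bond.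

By reaction energy is meant the difference between the separate, relaxed molecules of the two sides; the geometries come from B3LYP-D3(BJ)/def2-SVP and stay the same at both levels; the energies are electronic, in the gas phase. From B3LYP-D3(BJ)/def2-SVP to B3LYP-D3(BJ)/def2-TZVP this step's reaction energy goes from -3.5 kcal/mol to 1.1 kcal/mol; that is a shift of +4.6 kcal/mol; the two levels give the reaction energy opposite signs. Among the 160 steps counted for this class, the shift has its median at +5.4 kcal/mol; +4.4 kcal/mol to +6.3 kcal/mol holds eight of ten; this step is among those counted and lies inside that span. As to a further step of the class, add 5.4 kcal/mol to the value at B3LYP-D3(BJ)/def2-SVP, and the result estimates that step's reaction energy at B3LYP-D3(BJ)/def2-TZVP, with a margin of 1.0 kcal/mol, as far as that span reaches from the median; the margin is on the shift between the two levels alone, not on how accurate either level is. Applied to this step, the rule turns -3.5 kcal/mol into 1.9 kcal/mol (plus 5.4 kcal/mol), where B3LYP-D3(BJ)/def2-TZVP gives 1.1 kcal/mol, 0.8 kcal/mol away, inside the margin; if the 5.4 kcal/mol is left out, the gap comes to 4.6 kcal/mol. With the geometries unchanged, a better level, ωB97M-V/def2-TZVP, gives this step a reaction energy of -7.0 kcal/mol. In electronic energy the step is therefore downhill, not uphill.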